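Let us put the reactant on the board, `[H]/[N:5]=[C:4]1\CC(N)[C:9](O)([OH:2])[CH:7]1N`, and simply read what sits where. It is a five-membered carbon ring. C4 carries the imine nitrogen N5 outside the ring. Next to C4 in the ring stands C7, which bears an amino group. Next to C7 stands C9, with two hydroxyl groups on it, and one of those is O2 with the hydrogen H2. The remaining two ring carbons, a methylene and a carbon with another amino group, take no part.

Now the product, `NC(C/[C:4]([NH2:5])=[CH:7]\N)[C:9](O)=[O:2]`. The ring is open. N5-H2 forms, O2-H2 breaks, and C9-C7 breaks. As drawn, C9-O2 rises to a double bond, so C9 ends as the carbon of a carboxylic acid group. C4-C7 rises to a double bond, and C4-N5 drops to a single bond. If we go round the atoms N5, C4, C7, C9, O2 and H2, we have the ring of six atoms at the transition state.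

What would one expect from the drawing alone? The forecaster reasoned that the second hydroxyl group on C9 and the amino group on C7 would make the cleavage cheaper than a fragmentation of this type without such groups. It expected the step to release much energy, so it expected a transition state that looks like the reactant. The forecaster thought the nitrogen basic and the hydroxyl group acidic, so the hydrogen should move as the leading event. In the forecaster's view O2-H2 would start to give way before N5-H2 is made, and the carbon-carbon cleavage would come only afterwards. The path should then pass one barrier but show two stages.

We now walk along the path, and we need our conventions. For the energies, the level is B3LYP-D3(BJ)/def2-SVP in the gas phase and the energies are given in electronic energy, unless something else is named; a barrier is counted from the minimum at the reactant end of the path. For the bonds, by bond order is meant the Wiberg bond order in the IAO basis, by charge the IAO charge.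

We stop where H2 sits between its two partners and ask how the ring bond stands there: at 49% of the stretch of the path in which the bonds change the electronic energy at B3LYP-D3(BJ)/def2-SVP in the gas phase is 34.3 kcal/mol above the minimum at the reactant end of the path, with N5-H2 at 1.34 Å (bond order 0.37), O2-H2 at 1.19 Å (0.50), C9-C7 at 1.83 Å (0.62). Where is the top? In the calculation, the transition state lies at 53% of the stretch of the path in which the bonds change. Concerning the location of the saddle point, the blind forecast that the transition state would be early does not hold: judged by how far the bond changes have come, the transition state is central.

How high is the top? The path's own summit shows a barrier of 36.3 kcal/mol in electronic energy above the minimum at the reactant end of the path at B3LYP-D3(BJ)/def2-SVP in the gas phase. Single points on the same geometries yield a barrier of 43.3 kcal/mol in electronic energy above the minimum at the reactant end of the path at ωB97M-V/def2-TZVP//B3LYP-D3(BJ)/def2-SVP in the gas phase. On the height, the blind forecast of 28.0 kcal/mol for the barrier in electronic energy above the minimum at the reactant end of the path at B3LYP-D3(BJ)/def2-SVP in the gas phase lies 8.3 kcal/mol under the calculated value.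

Next we ask how the three bonds are spread over the path. For the hydrogen, O2-H2 reaches half of its change at 51% of the stretch of the path in which the bonds change, and N5-H2 reaches half of its change at 51% of that stretch. For the ring bond, C9-C7 reaches half of its change at 57% of that stretch. As to the sequence of the two bonds to hydrogen, the blind forecast that O2-H2 would change before N5-H2 along the path stays open: the calculation does not settle it. The forecast that the path would run in two stages does not hold: the path runs in one stage.

What remains is the product end, where we look at the distance between C9 and C7 and at where H2 has settled: at 98% of the stretch of the path in which the bonds change the electronic energy at B3LYP-D3(BJ)/def2-SVP in the gas phase is 12.2 kcal/mol above the minimum at the reactant end of the path, with N5-H2 at 1.02 Å (bond order 0.88), O2-H2 at 2.15 Å (0.02), C9-C7 at 2.43 Å (0.09).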